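`C=N[C:9](=O)[CH2:3][CH2:7]C`

Question: what does a methyl group on C7, in place of a hydrogen, do to the barrier and to the transition state of this fragmentation?

Begin with the structures as drawn. The methyl member is `C=N[C:9](=O)[CH2:3][CH2:7]C`, the hydrogen member is `C=N[C:9](=O)[CH2:3][CH3:7]`. In both, the carbonyl carbon C9 carries the oxygen, the imine nitrogen and the methylene carbon C3. C3 is bonded to C7, and C7 bears H7. The two reactants differ in one group on C7 and in nothing else. C7 is itself a reacting atom. Between reactant and products C7-H7 breaks, C3-C9 breaks and C9-H7 forms, while C3-C7 rises to a double bond. The products are an alkene, `[CH2:3]=[CH:7]C` or `[CH2:7]=[CH2:3]`, and in both cases `C=N[CH:9]=O`. At the transition state the reacting atoms C9, C3, C7 and H7 form a ring of four atoms.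

From the structures alone, the forecaster expected both barriers to be high. The forecaster reasoned that C7 would take on some positive or radical-like character as H7 departs. It reasoned that a methyl group on C7 should weaken the bond to H7, should donate electron density to C7, and should stabilise the emerging alkene. The forecaster therefore expected the methyl member to have the lower barrier. It thought the gap would be moderate, since the methyl group was thought to be remote from the breaking at C9.

For what comes next, energies are given in electronic energy at B3LYP-D3/TZVP in the gas phase, unless something else is named, and a barrier is counted from the reactant as the data set optimised it on its own. The energies are the RGD1 data set's own, at B3LYP-D3/TZVP; the set assigned each saddle point to its reaction with a trained classifier and reports no path followed from any of them at a DFT level; bond orders and charges are ours, at B3LYP-D3(BJ)/def2-SVP on the data set's geometries. As to which member it is, the blind forecast that the methyl member would have the lower barrier holds: the barrier in electronic energy at B3LYP-D3/TZVP in the gas phase (above the reactant as the data set optimised it on its own) for the hydrogen member, 94.5 kcal/mol, is higher than that for the methyl member, 86.2 kcal/mol. On the size of the difference: the blind forecast of 2.5 kcal/mol for the gap by which the methyl member would lie below the other, both barriers taken in electronic energy at B3LYP-D3/TZVP in the gas phase (above the reactant as the data set optimised it on its own), came out 5.8 kcal/mol too small. Stated directly, the barrier in electronic energy at B3LYP-D3/TZVP in the gas phase (above the reactant as the data set optimised it on its own) of the methyl member lies 8.3 kcal/mol below that of the hydrogen member.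

Now the two transition states, one picture beside the other; the charges are IAO charges and the bond orders are of Wiberg's kind, in the IAO basis, at B3LYP-D3(BJ)/def2-SVP on the data set's geometries. The varied group stands on C7. The bond to ask about next is C7-H7. In one member, at the transition state of the methyl member, C7-H7 and C9-H7 are about equally far along, and C7-H7 is further along than C3-C9 at the transition state of the methyl member. The new bond to C9 is set against the carbon-carbon bond as well: at the transition state of the methyl member, C9-H7 is further along than C3-C9. In the other member, at the transition state of the hydrogen member, C3-C9 is less advanced than C7-H7, and at the transition state of the hydrogen member, C3-C9 is less advanced than C9-H7.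

How evenly do the bonds change? Here the synchronicity at the transition state of the methyl member, 0.74, is smaller than that at the transition state of the hydrogen member, 0.81. Next the charge on the substituted carbon: the charge on C7 at the transition state of the hydrogen member, -0.14 e, is more negative than that at the transition state of the methyl member, 0.04 e. The carbonyl carbon shows 0.32 e on C9 at the transition state of the methyl member and 0.34 e on C9 at the transition state of the hydrogen member. For the remaining quantities, the two members are about the same in the mean share of their change in bond order that the three forming and breaking bonds have made, the charge on H7 and the charge on C3, all at the transition state. Finally the product side: the reaction energy in electronic energy at B3LYP-D3/TZVP in the gas phase (between the molecules of the two sides, each as the data set optimised it on its own) for the methyl member, 28.4 kcal/mol, is lower than that for the hydrogen member, 31.3 kcal/mol.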